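`[N-:7]=[N+:6]=[O:5].CCC[C:3]1=[CH:9]CCCC1>>CCC[C@:3]12CCCC[C@H:9]1[O:5][N:6]=[N:7]2`

`[N-:7]=[N+:6]=[O:5].CCOC(=O)[C:3]1=[CH:9]CCCC1>>CCOC(=O)[C@:3]12CCCC[C@H:9]1[O:5][N:6]=[N:7]2`

Read from left to right, both reactions drawn here are of one class: each is a 1,3-dipolar cycloaddition of nitrous oxide to an alkene.

Both reactions start from the same partner, nitrous oxide, a chain of three atoms drawn with a negative charge on N7, a positive charge on N6 and O5 at the far end. In both, it adds across the double bond C9-C3 of a cyclohexene ring, where C9 carries a hydrogen and C3 carries the substituent. Two bonds form: O5-C9 ties the oxygen end of the chain to the ring carbon with the hydrogen, and N7-C3 ties the nitrogen end to the substituted ring carbon. C9-C3 drops to a single bond, and O5-N6 drops to a single bond. The one group that is changed sits directly on C3, an atom that gains a bond: a propyl chain in the propyl member, an ethyl ester attached through its carbonyl carbon in the ethoxycarbonyl member. Each product is a bicycle, with a new five-membered ring of C3, C9, O5, N6 and N7 fused to the six-membered carbon ring. That new ring holds a nitrogen-nitrogen double bond, and the drawn charges are gone. The propyl member's product keeps its propyl chain on C3, and the ethoxycarbonyl member's product keeps its ester there.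

A gap is called only where it is larger than 1.0 kcal/mol; a barrier means, for both members, the height above the separated molecules; every barrier below is an electronic energy at B3LYP-D3(BJ)/def2-SVP; the energies in both media rest on the geometries optimised in the gas phase. The propyl member comes to a barrier of 24.2 kcal/mol in the gas phase, the ethoxycarbonyl member to one of 24.9 kcal/mol, a gap of 0.7 kcal/mol: too close to call. In a conductor-like polarizable continuum model of acetonitrile the calculation gives 23.8 kcal/mol for the propyl member and 25.7 kcal/mol for the ethoxycarbonyl member, a gap of 1.9 kcal/mol with the propyl member as the lower. From the gas phase to the conductor-like model of acetonitrile the propyl member's barrier moves by -0.4 kcal/mol and the ethoxycarbonyl member's by +0.8 kcal/mol; the gap, the ethoxycarbonyl member's barrier less the propyl member's, goes from +0.7 kcal/mol to +1.9 kcal/mol: a move of 1.2 kcal/mol. Taking the counted pairs of the class together, 214 pairs of 201 reactions, by size, the median move is 0.4 kcal/mol for a barrier and 0.5 kcal/mol for a gap, and eight gaps of ten move by 1.0 kcal/mol or less; 120 of the pairs have a gap that is called in the gas phase: in the conductor-like model of acetonitrile the order is kept in 108 of these, turned round in none and too close to call in 12; the count takes in this pair too. When a further pair of the class is taken up, take the gap in the gas phase as the estimate of the gap in the conductor-like model of acetonitrile, usually to within 1.0 kcal/mol; a barrier's own median move, 0.4 kcal/mol, does not exceed a gap's 0.5 kcal/mol; what is counted is what the change of medium does to a pair's gap, not the error of the continuum model. Here the gap moves by 1.2 kcal/mol, which is beyond the allowance of 1.0 kcal/mol; in the gas phase the two are too close to call; in the conductor-like model of acetonitrile the propyl member has the lower barrier.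

How often such an estimate holds was counted on some computed cases of the class; for further cases it may hold less often.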